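For the step `CO/[CH:6]=[CH:9]/[CH2:2][B:5](OC)OC.FC(F)[CH:8]=[O:4]>>CO[C@H:6]([CH:9]=[CH2:2])[C@H:8](C(F)F)[O:4][B:5](OC)OC`, which molecules stand on each side, and which bonds change between which atoms?

The ring of atoms in which the bonds change runs C6, C8, O4, B5, C2, C9 and back to C6: six atoms, in a chair at the transition state. As drawn, from left to right, this step is an allylboration of an aldehyde.

Two molecules stand on the left. One is an allylboronic dimethyl ester: B5 carries two methoxy groups and is bonded to C2, one end of the three-carbon chain C2, C9, C6. The double bond of that chain is C6-C9, drawn trans, and its other end, C6, bears a third methoxy group. The second molecule is difluoroacetaldehyde, whose carbonyl carbon C8 bears a difluoromethyl group and a hydrogen, and whose carbonyl oxygen is O4.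

One molecule stands on the right, a borate ester. Two bonds form. C6-C8 is a new carbon-carbon bond that joins the methoxy-bearing end of the chain to the carbonyl carbon, and B5-O4 joins the boron to the oxygen of the aldehyde. One bond breaks: C2-B5 is lost, which frees the boron from the chain. C6-C9 drops to a single bond, C9-C2 rises to a double bond, and O4-C8 drops to a single bond. C2 is now a methylene end. In the product, C6 and C8 are adjacent stereocentres, each drawn with a defined configuration.

The level is B3LYP-D3(BJ)/def2-SVP in the gas phase, for geometries and harmonic frequencies too; the class is one in which two molecules become one; each reaction energy is the difference between the separate, relaxed molecules of the two sides: what the product side has, less what the reactant side has; 298.15 K, every species an ideal gas at 1 atm. This step's reaction energy is -50.6 kcal/mol in electronic energy and -35.7 kcal/mol in free energy: a correction of +14.9 kcal/mol. Two molecules end as one, so free motion has turned into vibration: the entropy term alone comes to +11.8 kcal/mol; zero-point energy and thermal enthalpy make up the other +3.1 kcal/mol of the correction. Across all classes, over 22,021 computed steps in which two molecules become one (none larger than 28 non-hydrogen atoms), +18.1 kcal/mol is the median correction, and from +16.1 kcal/mol to +19.7 kcal/mol lie four in five; for a similar step of a class not counted here: add 18.1 kcal/mol to its electronic reaction energy; margin 2.0 kcal/mol. That margin comes from the classes counted, most of them cycloadditions, and does not hold for every class: many steps that join two molecules add only about 15 kcal/mol. In this class by itself 98 steps are counted: a median correction of +16.9 kcal/mol, with four in five from +15.9 kcal/mol to +18.5 kcal/mol; this step's own correction lies under that range. To estimate the reaction energy in free energy of a further step of this class, add 16.9 kcal/mol to its electronic reaction energy and allow 1.6 kcal/mol (how far that range reaches from its median); a margin here is on the correction alone, not on the reaction energy's own accuracy. Worked on this step, the rule by the count of molecules gives -32.5 kcal/mol; computed: -35.7 kcal/mol; 3.2 kcal/mol apart, outside the count's margin of 2.0 kcal/mol. By the class's median, -50.6 kcal/mol plus 16.9 kcal/mol, the estimate for this step is -33.7 kcal/mol: a gap of 2.0 kcal/mol to the computed -35.7 kcal/mol, outside the class's margin of 1.6 kcal/mol; the nearer estimate is the class's.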